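What the forecaster could see in this case were the structures, the bonds that change, the level and the medium, and it could see no number of the calculation. The reaction as drawn is `C/[N:8]=[N+:2](\C)[N-:4]C(=O)C(F)(F)F.CO[C:7]#[C:9]C>>CO[C:7]1=[C:9](C)[N:4](C(=O)C(F)(F)F)[N:2](C)[N:8]1C`. The step drawn here, read from left to right, is a 1,3-dipolar cycloaddition of an azimine to an alkyne. Partner A is `C/[N:8]=[N+:2](\C)[N-:4]C(=O)C(F)(F)F`, which bears N2, N4 and N8, and partner B is `C[C:9]#[C:7]OC`, which bears C7 and C9.

The drawing itself gives connectivity and formal charges. In partner A, N8 bears a methyl group and is doubly bonded to N2, which bears a second methyl group and a formal positive charge. N4 is singly bonded to N2, carries a formal negative charge and bears the trifluoroacetyl group. In partner B, C7 bears the methoxy group, C9 bears a methyl group, and the two carbons are joined by a triple bond. N8-C7 and N4-C9 are the two bonds that form, and they close a five-membered ring of C7, C9, N4, N2 and N8. N8-N2 drops to a single bond, and the product shows a double bond between C7 and C9.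

The forecaster reasoned from the polarisation of the two partners. It reasoned that the methoxy group would push electron density onto C9, but mistook C9 for the electrophilic carbon and C7 for the nucleophilic one, when that donation in fact makes C9 nucleophilic and C7 electrophilic. It reasoned that N4 would be the nucleophilic end of the dipole, and that N8 would be the electrophilic end. The forecaster expected the strongest interaction between N4 and C9, and it concluded that this bond would be considerably more advanced than N8-C7. The forecaster expected N4-C9 to be the shorter of the two distances at the transition state, and N8-C7 the longer. The forecaster judged the acylated dipole and the alkynyl ether to be a reasonably well matched pair. It argued that the stiffer ring-forming geometry of an alkyne and the bending of the dipole would cost energy. The forecaster inferred a figure for the barrier from this balance. The forecaster concluded that the transition state would be central, with the forming bonds still long and the dipole only partly bent.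

The calculation takes up these questions one at a time, beginning with the course of the path. Along the path the bonds change in one stage. The optimised saddle point has N8-C7 measuring 2.05 Å at the transition state. The forecast of 2.45 Å for N8-C7 came out 0.40 Å too long. The second ring-closing contact shows N4-C9 measuring 2.27 Å. The forecast of 2.10 Å for N4-C9 came out 0.17 Å too short. For comparison, the finished ring has N8-C7 measuring 1.40 Å at the product end of the path and N4-C9 measuring 1.45 Å.

Distances alone leave open how far the electronic change has gone. Charges are IAO charges and bond orders are Wiberg bond orders in the IAO basis, at B3LYP-D3(BJ)/def2-SVP. At the saddle point the calculation has a bond order of 0.37 for N8-C7 at the transition state and a bond order of 0.26 for N4-C9. Within the two partners, the same structure carries a bond order of 1.30 for N8-N2, a bond order of 1.23 for N2-N4 and a bond order of 2.31 for C7-C9. N8-C7 has made 34% of its change in bond order, and N4-C9 has made 27% of its change in bond order. On average the two forming bonds stand at 30% of their change in bond order, with a synchronicity of 0.88 at the transition state. The blind forecast that the transition state would be central does not hold: the saddle point is early.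

The frontier orbitals of the separated partners come next. Partner B has the HOMO of partner B at -6.2 eV at B3LYP-D3(BJ)/def2-SVP, and partner A has the LUMO of partner A at -2.3 eV at B3LYP-D3(BJ)/def2-SVP. The gap from the HOMO of partner B to the LUMO of partner A at B3LYP-D3(BJ)/def2-SVP, 3.8 eV, is smaller than the gap from the HOMO of partner A to the LUMO of partner B at B3LYP-D3(BJ)/def2-SVP, 8.5 eV.

There remain the energies. Unless something else is named, an energy here is an electronic energy at B3LYP-D3(BJ)/def2-TZVP on geometries from B3LYP-D3(BJ)/def2-SVP in the gas phase, and a barrier is counted from the complex of the two partners. The step as a whole comes with a reaction energy in electronic energy between the minima at the two ends of the path at B3LYP-D3(BJ)/def2-TZVP//B3LYP-D3(BJ)/def2-SVP in the gas phase that comes to -48.1 kcal/mol. For the climb to the saddle point, with the saddle point and the minima on both sides kept as optimised at B3LYP-D3(BJ)/def2-SVP, the barrier in electronic energy above the complex of the two partners in the gas phase comes to 16.3 kcal/mol at B3LYP-D3(BJ)/def2-SVP, 15.3 kcal/mol at B3LYP-D3(BJ)/6-31G(d), 20.2 kcal/mol at ωB97M-V/def2-TZVP, 19.5 kcal/mol at ωB97X-D/def2-SVP and 18.8 kcal/mol at B3LYP-D3(BJ)/def2-TZVP. The blind forecast of 16.0 kcal/mol for the barrier in electronic energy above the complex of the two partners at B3LYP-D3(BJ)/def2-TZVP//B3LYP-D3(BJ)/def2-SVP in the gas phase came out 2.8 kcal/mol too low.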